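`CC(=O)/[CH:6]=[N+:5](/C)[O-:2].CN(C)C(=O)[CH:4]=[CH2:1]`

We have two bonds to make here, C6-C4 and O2-C1, and the whole change stands in one line: `CC(=O)/[CH:6]=[N+:5](/C)[O-:2].CN(C)C(=O)[CH:4]=[CH2:1]>>CC(=O)[C@@H:6]1[N:5](C)[O:2][CH2:1][C@@H:4]1C(=O)N(C)C`. The step drawn here, read from left to right, is a 1,3-dipolar cycloaddition of a nitrone to an alkene.

Let us read the left side slowly. In the nitrone, C6 carries an acetyl group and one hydrogen and is double-bonded to N5. N5 carries a methyl group and the formal positive charge, and O2, bonded to N5, carries the formal negative charge. In the alkene, C4 carries the dimethylcarbamoyl group and is double-bonded to C1, the methylene end.

Now the right side. C6-N5 drops to a single bond, and C4-C1 drops to a single bond. On this side N5 and O2 carry no formal charge, and N5 has three single bonds, to C6, to O2 and to its methyl group. O2, N5, C6, C4 and C1 make up a ring of five atoms. The new bond C6-C4 joins the two carbons that carry the carbonyl groups, so these groups stand on neighbouring ring atoms, and the new bond O2-C1 closes the ring through the oxygen. The path we follow is the exo one, with the dimethylcarbamoyl group as the reference group on the alkene.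

That leaves us with open questions about the path itself, and we take them as we reach them. Where on the path does the transition state lie? 55% of the stretch of the path in which the bonds change lies before the transition state.

For the heights ahead, energies are given in electronic energy at B3LYP-D3(BJ)/def2-SVP in the gas phase and a barrier is counted from the complex of the two partners, unless something else is named. For the state of the bonds, by bond order is meant the Wiberg bond order in the IAO basis.

How high does the transition state stand? The climb comes out as a barrier that comes to 16.9 kcal/mol above the complex of the two partners, in electronic energy at B3LYP-D3(BJ)/def2-SVP in the gas phase. Beside it stands a barrier that comes to 19.2 kcal/mol above the complex of the two partners, in electronic energy at ωB97M-V/def2-TZVP//B3LYP-D3(BJ)/def2-SVP in the gas phase.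

Now we mark the pairs C6 with C4 and O2 with C1, and at 55% of the stretch of the path in which the bonds change, the electronic energy at B3LYP-D3(BJ)/def2-SVP in the gas phase is 16.9 kcal/mol above the complex of the two partners, with C6-C4 at 2.26 Å (bond order 0.35), O2-C1 at 1.96 Å (0.45).

How do the two forming bonds place this transition state on the way from one side of the board to the other? Early or late is judged here by the bond orders: on average the two forming bonds have come 42% of their way at the transition state (early under 40%, late over 60%), which makes it central; the place on the way, in per cent of the stretch, is a second measure. Along the path the bonds change in one stage.

Then we return to C6-C4 and O2-C1, where at 98% of the stretch of the path in which the bonds change, the electronic energy at B3LYP-D3(BJ)/def2-SVP in the gas phase is 8.2 kcal/mol below the complex of the two partners, with C6-C4 at 1.74 Å (bond order 0.85), O2-C1 at 1.48 Å (0.92).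

From the point at 98% of that stretch the energy has 7.1 kcal/mol yet to fall to the minimum at the product end of the path. The calculation puts the step at a reaction energy that comes to -15.3 kcal/mol between the minima at the two ends of the path, in electronic energy at B3LYP-D3(BJ)/def2-SVP in the gas phase.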